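This step starts from a primary amine with a propyl chain and from a molecule with a carbon-nitrogen double bond, a hydroxyl group on its carbon and an amino group on its nitrogen: `C[CH2:8][CH2:1][NH2:7].N/[N:3]=[CH:6]\O>>[NH:7]=[CH2:1].C[CH2:8][CH:6](O)[NH:3]N`. By its class are meant the steps of two public data sets, computed anew, that share its pattern of bonds formed, broken and changed in order between the same elements.

Which atoms of propylamine, `C[CH2:8][CH2:1][NH2:7]`, take part? C8 is the methylene carbon in the middle of the chain, and it carries the terminal methyl group. C1 is the methylene carbon bound to C8 and to N7. N7 is the amine nitrogen with two hydrogens, and H7 is one of them.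

And in the second molecule, `N/[N:3]=[CH:6]\O`? C6 carries one hydrogen and the hydroxyl group, and it is doubly bound to N3. N3 carries the amino group and no hydrogen.

Which bonds change? Two bonds break and two form. On the carbon side, C1-C8 breaks and C8-C6 forms: C8, with its methyl group, changes partner from C1 to C6. On the hydrogen side, N7-H7 breaks and H7-N3 forms. C1-N7 rises to a double bond, and C6-N3 drops to a single bond.

What ring do the reacting atoms make? At the saddle point they form a ring of six atoms, running C8, C1, N7, H7, N3, C6.

What comes out? One product is methanimine, `[CH2:1]=[NH:7]`, with a double bond between C1, which bears two hydrogens, and N7, which bears one. In the other, `C[CH2:8][CH:6](O)[NH:3]N`, C6 bears the new ethyl group beside the hydroxyl group and one hydrogen, and N3 bears the former H7 beside the amino group.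

The geometries come from B3LYP-D3(BJ)/def2-SVP; the barriers, electronic energies in the gas phase, count from the separated molecules. +2.6 kcal/mol: by so much this step's barrier moves from M06-2X/def2-TZVP, 91.7 kcal/mol, to ωB97M-V/def2-TZVP, 94.3 kcal/mol. The 88 steps of its class computed alike show +1.9 kcal/mol in the median for that change, eight of ten between +0.4 kcal/mol and +2.6 kcal/mol: this step lies at the upper edge of that span. The barrier at M06-2X/def2-TZVP with the class's median added came within 1.5 kcal/mol of the barrier at ωB97M-V/def2-TZVP in eight of ten or more of these steps: allow for as much on a next step of the class. For this step too the sum came within the allowance: 93.6 kcal/mol, 0.7 kcal/mol from its barrier at ωB97M-V/def2-TZVP; with nothing added the two barriers lie 2.6 kcal/mol apart; this step is itself among the 88 steps counted.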